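On the left of `Clc1cccc(/[C:2](=[CH:6]/[CH:1]=[CH2:7])[CH:8]=[CH2:5])c1>>Clc1cccc([C:2]2=[CH:8][CH2:5][CH2:7][CH:1]=[CH:6]2)c1`, a meta-chlorophenyl ring sits on C2, one of the two carbons of the central double bond of an open chain of six carbons. As drawn, from left to right, this step is a 6 pi electrocyclic ring closure.

The reactant, `[CH2:7]=[CH:1]/[CH:6]=[C:2](\[CH:8]=[CH2:5])c1cccc(Cl)c1`, carries three carbon-carbon double bonds in a row, each separated from the next by one single bond. Read along the chain, the atoms run C5, C8, C2, C6, C1, C7. C5 and C7 are the two methylene ends, each with two hydrogens. C8, C6 and C1 each carry one hydrogen, and C2 carries the aryl ring in place of a hydrogen. The chlorine stands on the aryl ring, meta to the bond that joins this ring to C2. Neither the chlorine nor any bond of the aryl ring is among the bonds that change: every change lies within the chain.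

The two atoms that meet are the chain ends, and C7-C5 forms as the one new bond of the step. Nothing breaks outright. C7-C1 drops to a single bond, C6-C2 drops to a single bond, and C8-C5 drops to a single bond. C1-C6 rises to a double bond, and C2-C8 rises to a double bond. No hydrogen changes its carbon, so reactant and product are isomers, one molecule on each side of the arrow.

What is new in the product, `Clc1cccc([C:2]2=[CH:8][CH2:5][CH2:7][CH:1]=[CH:6]2)c1`, is a six-membered carbon ring with two ring double bonds joined by one single bond. C5 and C7 now stand side by side as ring methylene groups, C8, C1 and C6 each bear one hydrogen, and C2 bears the aryl ring.

B3LYP-D3(BJ)/def2-SVP for energies, geometries and harmonic frequencies alike, an ideal gas at 298.15 K and 1 atm; in this class one molecule passes through the saddle point, and barriers count from the reactant at its lowest located minimum. Added here are the changes in zero-point energy and thermal enthalpy and the entropy term, which is minus the temperature times the change in entropy. In electronic energy 26.7 kcal/mol, in free energy 27.2 kcal/mol: this reaction's correction comes to +0.5 kcal/mol. The entropy term alone comes to +1.5 kcal/mol: a single molecule keeps its translation and nearly all its rotation on the way to the saddle point. Four in five of 173 counted reactions of the class show a correction from 0.0 kcal/mol to +1.3 kcal/mol, median +0.8 kcal/mol; here it lies inside that range. What to try on a further reaction of the class: add 0.8 kcal/mol, allow a margin of 0.8 kcal/mol; at least four cases in five stayed inside that. This reaction's own sum, 27.5 kcal/mol, misses the computed 27.2 kcal/mol by 0.3 kcal/mol: inside the margin.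

How often such an estimate holds was counted on some computed cases of the class; for further cases it may hold less often.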